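Two bonds have to be made in `C/[N+:5]([O-:6])=[CH:4]/C1CC1.CC/[CH:3]=[CH:9]/C=O>>CC[C@@H:3]1[C@@H:4](C2CC2)[N:5](C)[O:6][C@H:9]1C=O`: C4-C3 and O6-C9. C4-N5 drops to a single bond, and C3-C9 drops to a single bond as well.

The step drawn here, read from left to right, is a 1,3-dipolar cycloaddition of a nitrone to an alkene.

The nitrone `C/[N+:5]([O-:6])=[CH:4]/C1CC1` carries a methyl group on N5 and a cyclopropyl group on C4, with the formal positive charge on N5 and the formal negative charge on O6. The alkene `CC/[CH:3]=[CH:9]/C=O` has an ethyl group on C3 and a formyl group on C9. The product `CC[C@H:3]1[C@H:9](C=O)[O:6][N:5](C)[C@@H:4]1C1CC1` is a five-membered ring with oxygen and nitrogen as neighbours. Its ring runs C3, C4, N5, O6, C9 and back to C3, and it has three stereocentres, at C3, C4 and C9. For anyone planning a synthesis, the drawing settles the connectivity: the formyl group ends up on the ring carbon bonded to O6, and the ethyl group on the ring carbon bonded to C4. The cyclopropyl group stays on C4 throughout, and the methyl group stays on N5. The calculation follows the exo transition state, with the formyl group s-cis to the reacting C3-C9 double bond.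

What the drawing leaves open is the path itself: how high the climb is, where the top lies, and how the two new bonds share out the work. By bond order is meant the Wiberg bond order in the IAO basis, by charge the IAO charge. What follows is electronic energy at B3LYP-D3(BJ)/def2-SVP in the gas phase, with each barrier counted from the complex of the two partners, wherever nothing else is named.

Look at the atom pairs C4, C3 and O6, C9 in the calculation: at 3% of the stretch of the path in which the bonds change, the electronic energy at B3LYP-D3(BJ)/def2-SVP in the gas phase is 5.6 kcal/mol above the complex of the two partners, with C4-C3 at 2.61 Å (bond order 0.08), O6-C9 at 2.59 Å (0.05).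

Where does the transition state lie? The transition state lies at 46% of the stretch of the path in which the bonds change. How far have the bond changes come there? Judged by how far the bond changes have come at the transition state, 40% on average (under 40% early, over 60% late), the transition state is central; the per cent of the stretch says where it lies on the way, which is another measure.

How high is the climb to it? The calculation gives a barrier that comes to 15.1 kcal/mol in electronic energy above the complex of the two partners at B3LYP-D3(BJ)/def2-SVP in the gas phase. Beside it stands a barrier that comes to 18.9 kcal/mol in electronic energy above the complex of the two partners at ωB97M-V/def2-TZVP//B3LYP-D3(BJ)/def2-SVP in the gas phase.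

Which of C4-C3 and O6-C9 has come further at the transition state? At the transition state, O6-C9 is less advanced than C4-C3.

Do the two new bonds change together or one after the other? Along the path O6-C9 lags behind C4-C3. C4-C3 is half changed at 45% of the stretch of the path in which the bonds change, and O6-C9 is half changed at 66% of that stretch. The path runs in one stage.

Now to C4-C3 and O6-C9 once more: at 74% of the stretch of the path in which the bonds change, the electronic energy at B3LYP-D3(BJ)/def2-SVP in the gas phase is 7.4 kcal/mol above the complex of the two partners, with C4-C3 at 1.65 Å (bond order 0.85), O6-C9 at 1.98 Å (0.56).

The point at 74% of that stretch is not the path's end: its energy stands 20.2 kcal/mol above the minimum at the product end of the path. The step comes out with a reaction energy of -12.8 kcal/mol in electronic energy between the minima at the two ends of the path at B3LYP-D3(BJ)/def2-SVP in the gas phase.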